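The labels of `CC(=O)[C:2]#[N+:3][O-:4].O=C(C(F)(F)F)[CH:9]=[CH2:6]>>CC(=O)[C:2]1=[N:3][O:4][CH2:6][C@H:9]1C(=O)C(F)(F)F` name the bonds to be made and broken. The step drawn here, read from left to right, is a 1,3-dipolar cycloaddition of a nitrile oxide to an alkene. Two bonds form, C2-C9 and O4-C6, and none breaks as drawn. The nitrile oxide carries an acetyl group on C2, which is triply bonded to N3; N3 bears a formal positive charge and is singly bonded to O4, which bears a formal negative charge. The alkene is a vinyl ketone: its methylene end is C6, and its other end, C9, holds one hydrogen and a trifluoroacetyl group. C2-N3 drops to a double bond, and C9-C6 drops to a single bond. The product has no formal charges, and C2, N3, O4, C6 and C9 make up its ring of five atoms. The trifluoroacetyl group stands on C9, next to C2, and the ring oxygen O4 is bonded to the methylene carbon C6. C9 is a stereocentre in the product, drawn in one configuration. A solvent model enters by single points alone, on the geometries optimised in the gas phase; the zero of every barrier is the separated molecules; all barriers rest on electronic energies from B3LYP-D3(BJ)/def2-SVP. This step's barrier stands at 5.3 kcal/mol in the gas phase and at 6.2 kcal/mol in a conductor-like polarizable continuum model of toluene: the change of medium shifts the barrier by +0.9 kcal/mol. Looking at all 1,540 counted steps of this class, the median shift of the barrier is +0.9 kcal/mol; eight of ten lie between +0.5 kcal/mol and +1.5 kcal/mol; this step is one of the counted; it lies within that span. With a further step of the class in view, the barrier in the gas phase plus 0.9 kcal/mol serves as the estimate of the one in the conductor-like model of toluene; the margin that goes with the estimate is 0.6 kcal/mol, the span's greatest distance from the median; what the margin covers is the shift's spread among the counted steps, not a model's error; with 0.6 kcal/mol of margin on 0.9 kcal/mol, eight cases of ten share the sign of the shift, while its size runs from +0.5 kcal/mol to +1.5 kcal/mol. For the step at hand, 5.3 kcal/mol plus 0.9 kcal/mol gives 6.2 kcal/mol, the very value computed in the conductor-like model of toluene, to the tenth; the barrier in the gas phase, left as it is, lies 0.9 kcal/mol from the value computed in the conductor-like model of toluene.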